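Which groups sit on or next to the reacting atoms in this step, drawn as `COC(=O)[c:3]1c(=O)o[cH:8][cH:9][cH:2]1.CCS[CH:7]=[CH2:6]>>CCS[C@@H:7]1[C@@H:8]2OC(=O)[C@@:3](C(=O)OC)([CH:2]=[CH:9]2)[CH2:6]1`?

As drawn, from left to right, this step is a Diels-Alder reaction of a 2-pyrone with an alkene.

What does the pyrone carry at its two reacting ends? C3 carries the methyl ester group and stands next to the lactone carbonyl carbon. C8 carries a hydrogen and is bound to the ring oxygen. Between these two atoms lie C2 and C9, each with one hydrogen.

And the alkene? C7 carries the ethylthio group, its sulfur bound directly to that carbon, and one hydrogen. C6 is the methylene end, with two hydrogens.

Which bonds are new on the product side? Two carbon-carbon bonds form. C3-C6 joins the ester-bearing carbon to the methylene end, and C8-C7 joins the carbon beside the ring oxygen to the sulfur-bearing carbon.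

Which double bonds are gone? C3-C2 drops to a single bond, C9-C8 drops to a single bond, and C6-C7 drops to a single bond. C2-C9 rises to a double bond, the one carbon-carbon double bond of the product.

What is the product? It is one molecule, a bridged bicyclic lactone with a new six-membered carbon ring. C3 and C8 are its bridgeheads, linked by three bridges of two atoms each: C2 and C9, C6 and C7, and the lactone's carbonyl carbon and oxygen. C3 is now a quaternary carbon, and the drawing fixes the configuration at C3, C7 and C8.

Energies, geometries and harmonic frequencies alike come from B3LYP-D3(BJ)/def2-SVP, gas phase; for both reaction energies the reactant side's energy is taken off the product side's: a difference between the separate, relaxed molecules of the two sides; the class is one in which two molecules become one; 298.15 K, every species an ideal gas at 1 atm. A correction of +19.3 kcal/mol leads from this step's reaction energy of -24.5 kcal/mol in electronic energy to -5.2 kcal/mol in free energy. The entropy term alone comes to +15.9 kcal/mol: the product is one molecule where two moved and turned freely, and that motion is now vibration; beside the entropy term stands +3.4 kcal/mol of zero-point energy and thermal enthalpy. Leaving the class aside and counting all 22,021 computed steps in which two molecules become one, none larger than 28 non-hydrogen atoms, +18.1 kcal/mol is the median correction, and from +16.1 kcal/mol to +19.7 kcal/mol lie four in five; for a similar step of a class not counted here: add 18.1 kcal/mol to its electronic reaction energy; margin 2.0 kcal/mol. That margin comes from the classes counted, most of them cycloadditions, and does not hold for every class: many steps that join two molecules add only about 15 kcal/mol. Set apart as this class, 317 counted steps show a median correction of +18.8 kcal/mol, with +18.1 kcal/mol to +19.5 kcal/mol for four in five; this step's own correction lies inside that range. The class's rule gives a further step's reaction energy in free energy as its electronic reaction energy plus 18.8 kcal/mol, give or take 0.7 kcal/mol, that range's farthest reach from its median; the two margins come from how far the corrections scatter; the error of the level itself is in neither. Worked on this step, the rule by the count of molecules gives -6.4 kcal/mol; computed: -5.2 kcal/mol; 1.2 kcal/mol apart, inside the count's margin of 2.0 kcal/mol. With the class's median instead, -24.5 kcal/mol plus 18.8 kcal/mol makes -5.7 kcal/mol, 0.5 kcal/mol away from the computed -5.2 kcal/mol, inside the class's margin of 0.7 kcal/mol; the nearer estimate is the class's.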